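`N#CC[N:2]=[N+:6]=[N-:5].CCO[C:9](C)=[CH2:4]`

Let us draw the ring of five atoms in which everything happens: N2, N6, N5, C4 and C9. Three of them come from the azide `N#CCN=[N+]=[N-]`, which in labelled form is `N#CC[N:2]=[N+:6]=[N-:5]`. Here N2 carries the cyanomethyl group, N6 is the central nitrogen with the formal positive charge, and N5 is the terminal nitrogen with the formal negative charge. The other two come from the enol ether `C=C(C)OCC`, labelled `CCO[C:9](C)=[CH2:4]`. C9 bears the ethoxy group and a methyl group, and C4 is the methylene end.

Written out whole, the step is `N#CC[N:2]=[N+:6]=[N-:5].CCO[C:9](C)=[CH2:4]>>CCO[C@@:9]1(C)[N:2](CC#N)[N:6]=[N:5][CH2:4]1`. Two bonds form. N2-C9 is a new bond between the substituted nitrogen and the substituted carbon. N5-C4 is a new bond between the terminal nitrogen and the methylene end. Within the alkene, C9-C4 drops to a single bond, and within the azide, so does N2-N6. The product `CCO[C@:9]1(C)[CH2:4][N:5]=[N:6][N:2]1CC#N` holds a five-membered ring with one nitrogen-nitrogen double bond left in it, and C9 has become a stereocentre with four different neighbours.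

What do we want to know? How far apart do the two pairs of atoms stand on the way up, and what does that cost? How high is the top, and where on the path does it lie? Do the two new bonds change together or one after the other?

Two conventions before any number goes on the board. For the bonds, by bond order is meant the Wiberg bond order in the IAO basis, by charge the IAO charge. For the energies, the level is B3LYP-D3(BJ)/def2-SVP in the gas phase and the energies are given in electronic energy, unless something else is named; a barrier is counted from the complex of the two partners.

Now we walk from the reactant end. We stop on the climb and look at the two gaps that have to close, one at the substituted carbon and one at the methylene end: 25% into the stretch of the path in which the bonds change, the electronic energy at B3LYP-D3(BJ)/def2-SVP in the gas phase stands at 18.2 kcal/mol above the complex of the two partners; N2-C9 is 2.46 Å long (bond order 0.12), N5-C4 is 2.19 Å long (0.29).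

Next comes the top itself. As to its place, the transition state lies at 35% of the stretch of the path in which the bonds change. For its height the computed path has a barrier in electronic energy above the complex of the two partners at B3LYP-D3(BJ)/def2-SVP in the gas phase that comes to 19.2 kcal/mol. A single-point energy on the same geometries gives a barrier in electronic energy above the complex of the two partners at ωB97M-V/def2-TZVP//B3LYP-D3(BJ)/def2-SVP in the gas phase that comes to 24.0 kcal/mol.

Then the question of sequence, which we put to the two new bonds over the whole stretch. In the calculation, along the path N5-C4 changes before N2-C9.

What remains is the product end. There we look at the same two contacts again, now as ring bonds, and at where the energy stands relative to our zero: 97% into the stretch of the path in which the bonds change, the electronic energy at B3LYP-D3(BJ)/def2-SVP in the gas phase stands at 10.2 kcal/mol below the complex of the two partners; N2-C9 is 1.65 Å long (bond order 0.81), N5-C4 is 1.48 Å long (1.00).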